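Let me read the structures first. I have two unsaturated carbonyl compounds, `[CH2:5]=[CH:1][CH:4]=[O:3]` and `[CH2:5]=[CH:1][C:4](=[O:3])C(F)(F)F`. Each meets the same partner, `[CH2:9]=[CH:8]OCC`. In that partner an ethoxy group sits on C8, and C9 is the methylene end. In the carbonyl compound C5 is the methylene end, C1 is the next carbon, and C4 carries O3. Two bonds form: C5-C9 and O3-C8. C1-C4 rises to a double bond. C5-C1, C4-O3 and C9-C8 each drop to a single bond. A ring of six atoms results, and the ethoxy group stays on C8.

The one change sits on C4. The formyl member has a hydrogen there, and the trifluoroacetyl member has a trifluoromethyl group. C4 gains no new bond partner. It stands next to O3, and O3 gains one.

What would that group do? The forecaster reasoned that the trifluoromethyl group would pull electron density out of C4 through the sigma framework. It reasoned that the conjugated system would then be readier to accept electron density at C5. The forecaster thought the partner with the ethoxy group would push that density from C9 onto C5. The trifluoroacetyl member should then reach its transition state with less distortion. The forecaster expected the trifluoroacetyl member to have the lower barrier, and it guessed a definite size for the gap.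

The level is ωB97M-V/def2-TZVP//B3LYP-D3(BJ)/def2-SVP in the gas phase and the energies are given in electronic energy, unless something else is named; a barrier is counted from the separated molecules. On the ordering of the two members, the blind forecast that the trifluoroacetyl member would have the lower barrier holds: the barrier in electronic energy above the separated molecules at ωB97M-V/def2-TZVP//B3LYP-D3(BJ)/def2-SVP in the gas phase for the trifluoroacetyl member, 11.3 kcal/mol, is lower than that for the formyl member, 17.9 kcal/mol. The blind forecast of 4.0 kcal/mol for the gap by which the trifluoroacetyl member would lie below the other, both barriers taken in electronic energy above the separated molecules at ωB97M-V/def2-TZVP//B3LYP-D3(BJ)/def2-SVP in the gas phase, came out 2.6 kcal/mol too small. I pin down what the change on C4 does in the calculation: the barrier in electronic energy above the separated molecules at ωB97M-V/def2-TZVP//B3LYP-D3(BJ)/def2-SVP in the gas phase of the trifluoroacetyl member lies 6.6 kcal/mol below that of the formyl member.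

Next I look inside each transition state. The group on C4 stands next to O3. I ask about O3-C8, and then about its partner bond C5-C9. By bond order is meant the Wiberg bond order in the IAO basis, by charge the IAO charge, at B3LYP-D3(BJ)/def2-SVP. I take the formyl member: at the transition state of the formyl member, C5-C9 is further along than O3-C8. I turn to the trifluoroacetyl member: C5-C9 is further along than O3-C8 at the transition state of the trifluoroacetyl member.

Where on the path do they stand? The transition state is early in both members.

What about the progress of the forming bonds and the charges on the reacting atoms? The two members are about the same in the mean share of their change in bond order that the two forming bonds have made, the charge on C5, the charge on O3, the charge on C9, the charge on C8 and the synchronicity, all at the transition state.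

Where does the step end? In the calculation, the reaction energy in electronic energy between the separate, relaxed molecules of the two sides at ωB97M-V/def2-TZVP//B3LYP-D3(BJ)/def2-SVP in the gas phase for the trifluoroacetyl member, -39.5 kcal/mol, is lower than that for the formyl member, -33.7 kcal/mol.

I close on the barriers: the calculation has it that the barrier in electronic energy above the separated molecules at B3LYP-D3(BJ)/def2-SVP in the gas phase for the formyl member, 10.7 kcal/mol, is higher than that for the trifluoroacetyl member, 3.9 kcal/mol.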